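What sits on the reacting atoms can be read from the drawing alone: `[C@H](C)([C@@H](C)/[CH:6]=[N:11]/c1ccc(cc1)F)CC.[C:1]1(CCCC[CH:2]=1)[N:9]1CCC[C@H]1[C:10]([OH:7])=O>>C1/[N+:9]([C@H]([C:10]([O-:7])=O)CC1)=[C:1]1\[C@H:2]([C@H:6]([C@H](C)[C@H](C)CC)[NH:11]c2ccc(F)cc2)CCCC1`. On the left, C6 carries a hydrogen and a branched alkyl chain, and N11 carries a fluorophenyl ring. In the other molecule, C1 is bonded to N9 of a five-membered ring and belongs to a six-membered ring as well, where it shares a double bond with C2. On the five-membered ring, the carbon next to N9 holds the carboxylic acid group, with C10 as its carbon and H7 on O7.

The drawing shows an addition of a proline enamine to an imine.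

Which bonds have to change? Two bonds form, C6-C2 and N11-H7, and one breaks, H7-O7. The drawing also shows that C1-C2 becomes a single bond, N9-C1 turns into a double bond, and C6-N11 becomes a single bond. In the product, N9 bears a formal positive charge and O7 a formal negative one.

What could be foreseen from the structures alone? The forecaster reasoned that attraction between the two reactants would offset much of the cost of the addition. It expected charge separation and the branched group beside C6 to work against that. The forecaster guessed the barrier from that balance. The forecaster reasoned that negative charge on N11 would pull H7 away from O7 as the new carbon-carbon bond formed. It expected H7 to sit near the centre between O7 and N11, with N11-H7 the longer of the two distances.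

So what does the saddle point hold? The computed structure has C6-C2 of length 2.20 Å and N11-H7 at 1.05 Å and H7-O7 at 1.66 Å in the transition state. Concerning the proton's new partner, the guess of 1.33 Å for N11-H7 lay 0.28 Å too long. The guess of 1.20 Å for H7-O7 came out 0.46 Å too short.

How do these distances compare with finished bonds? The reactant has H7-O7 of length 0.98 Å at the path's start, and the product has N11-H7 measuring 1.02 Å at the path's end beside C6-C2 at 1.58 Å at the path's end.

How much bonding does each contact carry? The Wiberg bond orders were computed with GFN2-xTB. The saddle point has C6-C2 with a bond order of 0.37 at the saddle point, N11-H7 with a bond order of 0.81 and H7-O7 with a bond order of 0.08. For C1 and its neighbours, one finds C1-C2 with a bond order of 1.35 and N9-C1 with a bond order of 1.37. The imine and acid carbons show C6-N11 with a bond order of 1.38 and O7-C10 with a bond order of 1.44.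

How high is that saddle point? Values are gas-phase electronic energy, measured from the isolated molecules, save where noted. OrbMol v2 (a neural network potential) supplied both geometries and energies. The calculation arrives at a barrier that comes to 5.4 kcal/mol. The blind forecast of 3.0 kcal/mol for the barrier turned out 2.4 kcal/mol too low. The barrier comes from one initial conformer.

And what of the product side? The step carries a reaction energy that comes to -11.7 kcal/mol between the separate, relaxed molecules of the two sides. The potential mimics ωB97M-V in def2-TZVPD. One shift fitted to DFT on like steps lowered the energy of the saddle point by three tenths of a kcal/mol.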